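Let us start where nothing has happened yet, with the two partners side by side and every bond still as drawn. One of them is `C[C:3]#[N+:1][O-:4]`: a methyl group on C3, then C3, N1 and O4 in a row, with a formal positive charge on N1 and a formal negative charge on O4. The other is `O=C1C=CC(=O)[CH:9]=[C:6]1Br`, a six-membered ring with two carbonyl groups. You see two ring double bonds in it. The one that matters here joins C9, which carries a hydrogen, to C6, which carries the bromine.

What has to happen to reach `C[C:3]1=[N:1][O:4][C@:6]2(Br)C(=O)C=CC(=O)[C@H:9]12`? Read it off the drawings. C3-C9 forms and O4-C6 forms, so a new five-membered ring is closed onto the old six-membered one. Inside that new ring, C3-N1 drops to a double bond and C9-C6 drops to a single bond.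

Now the open questions. Do the two new bonds change in step, or does one of them go ahead of the other? Where on the path does the energy peak? How high is that peak?

You need two conventions. For the energies, the level is B3LYP-D3(BJ)/def2-SVP in the gas phase and the energies are given in electronic energy, unless something else is named; a barrier is counted from the complex of the two partners. For the bonds, by bond order is meant the Wiberg bond order in the IAO basis.

Walk along the path from the reactant end and stop on the way up. Look at the two gaps that have to close, the carbon-carbon one and the oxygen-carbon one, and at the energy that goes with them. In the calculation, 26% into the stretch of the path in which the bonds change, the electronic energy at B3LYP-D3(BJ)/def2-SVP in the gas phase stands at 13.7 kcal/mol above the complex of the two partners; C3-C9 is 2.17 Å long (bond order 0.27), O4-C6 is 2.37 Å long (0.17).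

Where is the top? Going on from there, the transition state lies at 33% of the stretch of the path in which the bonds change. How high is it? For the path itself the calculation gives a barrier of 14.3 kcal/mol in electronic energy above the complex of the two partners at B3LYP-D3(BJ)/def2-SVP in the gas phase. Single-point energies on the same geometries yield a barrier of 16.5 kcal/mol in electronic energy above the complex of the two partners at ωB97M-V/def2-TZVP//B3LYP-D3(BJ)/def2-SVP in the gas phase.

Now cross over and stop again on the product side. Keep your eye on the same two contacts, and ask of each one how it stands against an ordinary single bond. At this stop, 76% into the stretch of the path in which the bonds change, the electronic energy at B3LYP-D3(BJ)/def2-SVP in the gas phase stands at 6.0 kcal/mol below the complex of the two partners; C3-C9 is 1.57 Å long (bond order 0.89), O4-C6 is 1.88 Å long (0.62).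

That leaves the question of sequence, which you can put to the whole path and not only to single stops on it. Is there one sweep of bond change or are there several? The computed answer is that along the path the bonds change in one stage. And within it, which of the two new bonds goes ahead? Followed from end to end, along the path O4-C6 lags behind C3-C9.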